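The reactant `CC(C)(C)O/[CH:3]=[CH:5]/[CH2:1][N:4]=[N+:6]=[N-:2]` carries a tert-butoxy group on C3, bound through its oxygen, and an azide group on C1, bound through N4. C3 and C5 each bear one hydrogen and share the double bond; C1 bears two hydrogens and is singly bonded to C5.

The product `CC(C)(C)O[C@H:3]([CH:5]=[CH2:1])[N:2]=[N+:6]=[N-:4]` has the tert-butoxy group and the azide group on one carbon, C3, with the azide group now bound through N2. C3 also bears one hydrogen and C5, and it is a stereocentre as drawn. C5 and C1 make up a terminal vinyl group.

As drawn, from left to right, this step is a [3,3]-sigmatropic shift of an allylic azide (Winstein rearrangement).

Which bonds are new on the product side, and which are gone? N2-C3 forms, between the terminal nitrogen of the azide group and the carbon bearing the oxygen. N4-C1 breaks, and N4 ends as the terminal nitrogen of the azide group.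

What becomes of the carbon chain between those two bonds? C1-C5 rises to a double bond and C5-C3 drops to a single bond.

Where do the formal charges of the azide group stand? N6 is drawn positive at its centre, with the negative charge on N2 in the reactant and on N4 in the product.

Each reaction energy is taken between the reactant and the product, each at its lowest located minimum; one set of geometries, optimised at B3LYP-D3(BJ)/def2-SVP, serves both levels; electronic energies in the gas phase are used throughout. From M06-2X/def2-TZVP to ωB97M-V/def2-TZVP this step's reaction energy goes from 1.2 kcal/mol to 0.7 kcal/mol, a shift of -0.5 kcal/mol. Within the class, over 108 counted steps, the shift has its median at -0.7 kcal/mol; -1.0 kcal/mol to -0.1 kcal/mol holds eight of ten; among those counted, this step lies inside that span. For a further step of this class, the class's rule gives its reaction energy at ωB97M-V/def2-TZVP as the one at M06-2X/def2-TZVP less 0.7 kcal/mol, allowing 0.6 kcal/mol (how far the span above reaches from its median); that margin is on the change of level alone. Worked on this step, 1.2 kcal/mol less 0.7 kcal/mol makes 0.5 kcal/mol; at ωB97M-V/def2-TZVP the calculation gives 0.7 kcal/mol; 0.2 kcal/mol apart, inside the margin.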